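Look at the reactant, `CS[C:5](=[S:2])[O:3][CH2:8][CH2:1]F`, and read off what sits at the reacting atoms. C1 carries a fluorine and two hydrogens, and one of those hydrogens is H1. Its neighbour C8 is a methylene group, and it carries O3. O3 joins C8 to C5, the carbon of the thiocarbonyl group. What else sits on C5? A methylthio group, a sulfur with a methyl on it, and you will see that this sulfur keeps the same bonds on both sides of the step. S2 is the thiocarbonyl sulfur, bonded to C5 alone. So where is the fluorine? On the carbon that holds H1, and on the neighbour of the carbon that holds O3. Now you can take in the whole step: `CS[C:5](=[S:2])[O:3][CH2:8][CH2:1]F>>CS[C:5]([SH:2])=[O:3].F[CH:1]=[CH2:8]`. As drawn, from left to right, this step is a Chugaev elimination.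

What happens to these atoms? Go round them one at a time, and start with the hydrogen. H1 sits on C1 in the reactant and on S2 in the product, so the H1-C1 bond breaks and the H1-S2 bond forms. Now take O3. In the reactant it is bonded to C8 and C5, in the product to C5 alone, so the C8-O3 bond breaks. How many is that? One bond forms, two bonds break, and three further bonds change their order. Which three? C1-C8 rises to a double bond, O3-C5 rises to a double bond, and C5-S2 drops to a single bond.

What comes out? One molecule goes in and two leave. C1 and C8 leave as fluoroethene, `[CH2:8]=[CH:1]F`, with the fluorine on C1. The other hydrogen on C1 stays there, and C8 keeps both of its hydrogens. The second product, `CS[C:5](=[O:3])[SH:2]`, holds the methylthio group on C5, with O3 now as a carbonyl oxygen and S2 as a sulfur carrying the former H1. Now trace the reacting atoms in turn: S2, H1, C1, C8, O3, C5 and back to S2. At the saddle point these six reacting atoms form a ring.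

Energies are electronic, at B3LYP-D3(BJ)/def2-SVP in the gas phase, counted from the minimum at the reactant end of the path; how far a bond has come means the share made of its change in Wiberg bond order between the path's two ends. The step has a barrier of 44.0 kcal/mol and a reaction energy of +5.5 kcal/mol. At the saddle point H1-S2 measures 1.79 Å (bond order 0.34), H1-C1 measures 1.26 Å (bond order 0.56) and C8-O3 measures 2.04 Å (bond order 0.34). There the three forming and breaking bonds have come 46% of their way on the mean; in its class, 110 steps computed alike, the median is 46% and eight of ten lie between 41% and 50%: this step lies inside that span. Halved at the median of their reaction energies, +5.0 kcal/mol, these steps show a median of 44% at the saddle points of the less uphill half and of 47% in the other half: in this class the bonds have come less far at the saddle points of the less uphill steps; this step is of the more uphill half. Taken class by class, 154 classes computed alike: the classes' saddle points lie at a median of 26% in the third with the most downhill median reaction energies (-108.0 kcal/mol to -35.0 kcal/mol), 39% in the middle third, 51% in the third at the uphill end (-10.0 kcal/mol to +38.3 kcal/mol); this step's class, at +5.0 kcal/mol, belongs to the last third; for related steps textbooks know this direction, the more downhill the earlier the saddle point, as the Hammond postulate. Within 5 points of the median of this step's class: there lie eight of ten or more of its steps, and so much a next step of the class has to allow for; less far the less uphill that next step is.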